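`COC(OC)[C:6]1=[C:7](C#N)[C@H:5]2O[C@@H:9]1[CH:1]=[CH:4]2`

A: Start with the groups. In the bicyclic reactant, C5 and C9 are the two bridgehead carbons, linked through the oxygen bridge and also through C4 and C1, which share the unsubstituted double bond. C7 bears the cyano group, C6 bears the dimethyl acetal carbon, and these two carbons share the other double bond. C5 is joined to C7, and C9 is joined to C6.

B: And the step as drawn?

A: It is `COC(OC)[C:6]1=[C:7](C#N)[C@H:5]2O[C@@H:9]1[CH:1]=[CH:4]2>>COC(OC)[C:6]#[C:7]C#N.o1[cH:5][cH:4][cH:1][cH:9]1`. As drawn, from left to right, this step is a retro-Diels-Alder loss of an alkyne from a 7-oxanorbornadiene to a furan. Two bonds break, C5-C7 and C9-C6. The alkyne carries away the acetal carbon and the cyano group, and C5, C4, C1, C9 and the oxygen remain as the furan.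

B: What should one expect from the structures alone?

A: The forecaster reasoned that adducts of this kind should fall apart on gentle heating, and it inferred a barrier height from that. It reasoned that the cyano group on C7 should accept electron density as the bond to C5 loosens. It concluded that C5-C7 would change before C9-C6.

B: Would the two breaks be separate events?

A: The forecaster reasoned that one stage should carry both breaks, since the furan could only emerge once both bonds were gone. It judged that a step near thermoneutral should have its transition state in the middle of the path.

B: Then walk me along the path from the reactant end, watching C5-C7 and C9-C6.

A: Unless something else is named, an energy here is an electronic energy at B3LYP-D3(BJ)/def2-SVP in the gas phase, and a barrier is counted from the minimum at the reactant end of the path. Bond orders are Wiberg bond orders in the IAO basis. For those two bonds, 24% into the stretch of the path in which the bonds change, the electronic energy at B3LYP-D3(BJ)/def2-SVP in the gas phase stands at 22.7 kcal/mol above the minimum at the reactant end of the path; C5-C7 is 2.06 Å long (bond order 0.59), C9-C6 is 1.67 Å long (0.82).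

B: Where does the transition state lie?

A: The transition state lies at 48% of the stretch of the path in which the bonds change. The blind forecast that the transition state would be central does not hold: judged by how far the bond changes have come at the transition state, 61% on average (under 40% early, over 60% late), the transition state is late; the per cent of the stretch says where it lies on the way, which is another measure.

B: How high is it?

A: The calculation finds a barrier of 39.1 kcal/mol in electronic energy above the minimum at the reactant end of the path at ωB97M-V/def2-TZVP//B3LYP-D3(BJ)/def2-SVP in the gas phase. Along the path itself there stands a barrier of 30.8 kcal/mol in electronic energy above the minimum at the reactant end of the path at B3LYP-D3(BJ)/def2-SVP in the gas phase. The blind forecast of 30.0 kcal/mol for the barrier in electronic energy above the minimum at the reactant end of the path at B3LYP-D3(BJ)/def2-SVP in the gas phase was 0.8 kcal/mol too low, which counts as a hit.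

B: Do C5-C7 and C9-C6 change together or one after the other?

A: C5-C7 reaches half of its change at 33% of the stretch of the path in which the bonds change, while C9-C6 reaches half of its change at 48% of that stretch. At the transition state, C9-C6 is less advanced than C5-C7. On the sequence, the blind forecast that C5-C7 would change before C9-C6 along the path has the numbers leaning for it: they put C5-C7 ahead, though not by enough on every measure for a firm call.

B: And the overall shape of the path?

A: The forecast that the path would run in one stage holds: the path runs in one stage.

B: What is left of C5-C7 and C9-C6 further along?

A: 100% into the stretch of the path in which the bonds change, the electronic energy at B3LYP-D3(BJ)/def2-SVP in the gas phase stands at 19.2 kcal/mol above the minimum at the reactant end of the path; C5-C7 is 2.85 Å long (bond order 0.04), C9-C6 is 2.61 Å long (0.07). The point at 100% of that stretch is not the path's end: its energy stands 9.3 kcal/mol above the minimum at the product end of the path. The step comes out with a reaction energy of 9.9 kcal/mol in electronic energy between the minima at the two ends of the path at B3LYP-D3(BJ)/def2-SVP in the gas phase. At this level and between these minima, the step is more uphill than the near-thermoneutral one that the forecaster expected.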